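`Fc1ccc([N+:4]([BH3-:3])=[CH2:6])cc1`

Bonds to make and to break, in that order of naming: H3-C6 and B3-H3, in this reaction as drawn: `Fc1ccc([N+:4]([BH3-:3])=[CH2:6])cc1>>Fc1ccc([N:4]([BH2:3])[CH3:6])cc1`.

As drawn, from left to right, this step is a hydride shift from boron to carbon in the Lewis adduct of a borane and an imine.

The step starts from the Lewis adduct of the borane and the imine, and the B-N bond stays; the saddle point and the path are computed here for that adduct alone, in the gas phase.

Reactant, atom by atom, for my own later use. B3 carries three hydrogens, H3 among them, plus its one bond to N4, and it has the formal negative charge. N4 has the formal positive charge and three neighbours: B3, C6 and a carbon of the aryl ring. C6 is a methylene end with two hydrogens of its own, double-bonded to N4. The ring is a six-carbon benzene ring with fluorine on the carbon para to N4.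

Now the changes. H3 leaves B3 for C6, and both of these atoms are neighbours of N4. B3-H3 breaks, H3-C6 forms, and C6-N4 drops to a single bond. New in the product: C6 is a methyl carbon with three hydrogens, the former H3 being one of them, B3 bears two hydrogens, and B3 and N4 are both neutral as drawn.

B3LYP-D3(BJ)/def2-SVP, gas phase, for energies, geometries and harmonic frequencies alike; in this class one molecule passes through the saddle point, and both barriers count from the reactant at its lowest located minimum.

The zero-point energy is the vibrational energy left at absolute zero; the saddle point's share less the starting point's is added to the electronic barrier.

A barrier of 25.5 kcal/mol with zero-point energy stands beside this step's electronic barrier of 27.0 kcal/mol: the correction is -1.5 kcal/mol.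

A median correction of -1.4 kcal/mol comes from 108 counted steps of the class; the range -1.7 kcal/mol to -0.9 kcal/mol covers four of five; the step told here lies inside that range.

An estimate for a further step of the class: its electronic barrier with 1.4 kcal/mol taken off, give or take 0.5 kcal/mol; at least four counted steps in five bear that out.

Tried on this step: 27.0 kcal/mol with 1.4 kcal/mol taken off comes to 25.6 kcal/mol; the calculation gives 25.5 kcal/mol: 0.1 kcal/mol off, inside the margin.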